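In `Fc1cccc([N:9]=[N+:5]=[N-:7])c1.CC(=O)[C:2]#[CH:4]>>CC(=O)[c:2]1[n:7][n:5][n:9](-c2cccc(F)c2)[cH:4]1`, which bonds have to be made, and what becomes of the multiple bonds?

As drawn, from left to right, this step is a 1,3-dipolar cycloaddition of an azide to an alkyne. Two bonds form, N9-C4 and N7-C2. In the azide `[N-:7]=[N+:5]=[N:9]c1cccc(F)c1`, N9 is the nitrogen on the aryl ring, and that ring has a fluorine meta to it. N5 stands in the middle of the nitrogen chain with a formal positive charge, and N7 stands at the outer end of the chain with a formal negative charge. In the alkyne `[CH:4]#[C:2]C(C)=O`, the triple bond joins C2, which carries an acetyl group, to C4, which carries a hydrogen. Each new bond links one end of the nitrogen chain to one end of the triple bond: the aryl-bearing nitrogen goes with the hydrogen-bearing carbon, and the charged outer nitrogen goes with the acetyl-bearing carbon. The product `CC(=O)[c:2]1[cH:4][n:9](-c2cccc(F)c2)[n:5][n:7]1` has a five-membered ring of C2, N7, N5, N9 and C4. N9-N5, a double bond in the azide, drops to a single bond in this ring. C4-C2, the triple bond of the alkyne, is a double bond of the ring in the product as drawn. The formal charges on N5 and N7 are absent from the product as drawn, and these two ring nitrogens carry no substituent. On the ring, C4 stands between the two substituted atoms, N9 and C2.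

As its zero a barrier has the separated molecules; a solvent model enters by single points alone, on the geometries optimised in the gas phase; barriers are told in electronic energy, at B3LYP-D3(BJ)/def2-SVP. This step's barrier stands at 11.8 kcal/mol in the gas phase and at 12.4 kcal/mol in a conductor-like polarizable continuum model of toluene: the change of medium shifts the barrier by +0.6 kcal/mol. Across the 486 steps counted in this class, the shift of the barrier has +1.1 kcal/mol as its median and +0.6 kcal/mol to +1.7 kcal/mol as the span of eight in ten; this step is one of the counted; it lies at the lower edge of that span. Should a further step of the class come up, the barrier in the gas phase plus 1.1 kcal/mol serves as the estimate of the one in the conductor-like model of toluene; the margin that goes with the estimate is 0.6 kcal/mol, the farthest that the span runs from its median; the margin tells how well the one medium's barrier can stand in for the other's, nothing on the continuum model's accuracy; with 0.6 kcal/mol of margin on 1.1 kcal/mol, eight cases of ten share the sign of the shift, while its size runs from +0.6 kcal/mol to +1.7 kcal/mol. This step's barrier by the rule is 11.8 kcal/mol plus 1.1 kcal/mol, which is 12.9 kcal/mol, beside 12.4 kcal/mol computed in the conductor-like model of toluene; the two lie 0.5 kcal/mol apart, inside the margin; the barrier in the gas phase, left as it is, lies 0.6 kcal/mol from the value computed in the conductor-like model of toluene.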